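`Cc1ccc([C:10](=[CH:8]/[CH:2]=[CH2:5])/[CH:4]=[CH:9]\[CH3:3])cc1`

The bonds to be made and broken are the two bonds to H3 in `Cc1ccc([C:10](=[CH:8]/[CH:2]=[CH2:5])/[CH:4]=[CH:9]\[CH3:3])cc1>>Cc1ccc([C:10](/[CH:8]=[CH:2]\[CH3:5])=[CH:4]/[CH:9]=[CH2:3])cc1`. As drawn, from left to right, this step is a [1,7]-sigmatropic hydrogen shift. The reactant is a conjugated triene built on an open chain of seven carbon atoms, which runs C3, C9, C4, C10, C8, C2, C5. C3 is a methyl carbon: it bears three hydrogens, H3 among them, and its one neighbour in the chain is C9. C5, at the other end, is a methylene carbon with two hydrogens, doubly bonded to C2. The double bonds of the chain are drawn at C5-C2, C8-C10 and C4-C9. The one substituent on the chain is a para-tolyl group on C10, an inner carbon; the two reacting carbons C3 and C5 bear hydrogens and their chain neighbours alone. The double bond C4-C9 is drawn cis, with C10 and C3 on the same side, and C10-C8 has C4 and C2 on the same side. H3-C3 breaks and H3-C5 forms in the same step. C3-C9 rises to a double bond. C4-C10 rises to a double bond. C8-C2 rises to a double bond. C9-C4 drops to a single bond. C10-C8 drops to a single bond. C2-C5 drops to a single bond. The product carries the former H3 on C5, now a methyl carbon, and C3 is now a methylene end. With its labels removed, the product is the same structure as the reactant, `C=C/C=C(\C=C/C)c1ccc(C)cc1`. The para-tolyl group stays on C10, and the double bond C8-C2 is drawn cis, with C10 and C5 on the same side. Gas phase, electronic energies, barriers from the reactant at its lowest located minimum; the geometries come from B3LYP-D3(BJ)/def2-SVP. The barrier of this step: 20.8 kcal/mol at B3LYP-D3(BJ)/def2-SVP; 22.8 kcal/mol at B3LYP-D3(BJ)/def2-TZVP; the move, +2.0 kcal/mol. For that change the class's median is +2.1 kcal/mol over 151 steps computed alike; eight of ten lie between +1.8 kcal/mol and +2.7 kcal/mol; this step lies inside that span. Add the class's median to a barrier at B3LYP-D3(BJ)/def2-SVP: in eight of ten or more of these steps the sum lay within 0.6 kcal/mol of the barrier at B3LYP-D3(BJ)/def2-TZVP; on a next step of the class allow for as much. On this step itself 20.8 kcal/mol with the median added gives 22.9 kcal/mol, 0.1 kcal/mol from the 22.8 kcal/mol at B3LYP-D3(BJ)/def2-TZVP: within that allowance.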